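`CO[C:9]1=[N:8][C@@H:4](C(=O)N(C)C)[CH2:7]1`

Read from the structures, a methoxy group sits on C9 and a dimethylamide group on C4 in the reaction `CO[C:9]1=[N:8][C@@H:4](C(=O)N(C)C)[CH2:7]1>>CO[C:9](/[N:8]=[CH:4]/C(=O)N(C)C)=[CH2:7]`. The reactant, `CO[C:9]1=[N:8][C@@H:4](C(=O)N(C)C)[CH2:7]1`, is a four-membered ring of three carbons and one nitrogen. Its ring runs from C9 to N8, on to C4, on to C7 and back to C9, with a double bond between C9 and N8.

The step drawn here, read from left to right, is a four-electron ring opening of a 1-azetine.

C9 carries no hydrogen: its three neighbours are the methoxy oxygen, N8 and C7. N8 bears no substituent and is bonded to the ring atoms C9 and C4 alone. C4 bears one hydrogen and the carbonyl carbon of the dimethylamide group, and it is the one stereocentre drawn in the reactant. The amide nitrogen with its two methyl groups stands one atom away from C4, with the carbonyl carbon between them. C7 is a methylene carbon with two hydrogens, bonded to C9 and C4.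

In this step C7-C4 breaks, and the ring is open. No bond forms between two atoms that were unconnected in the reactant. C7-C9 rises to a double bond and N8-C4 rises to a double bond, while C9-N8 drops to a single bond. The product, `[CH2:7]=[C:9](/[N:8]=[CH:4]/C(=O)N(C)C)OC`, is an open chain in which the atoms C7, C9, N8 and C4 stand in an unbroken row, and its two ends, C7 and C4, are the atoms that were bonded in the ring. C7 is now a terminal methylene carbon doubly bonded to C9. C9 keeps its methoxy group and is singly bonded to N8, and N8 is doubly bonded to C4. C4 keeps its hydrogen and the dimethylamide group, has three neighbours and is a stereocentre no longer. No hydrogen moves, and no bond within the methoxy or dimethylamide group changes, so reactant and product are isomers.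

At B3LYP-D3(BJ)/def2-SVP in the gas phase: electronic energies, counted from the minimum at the reactant end of the path; a bond's progress is the share made of its change in Wiberg bond order between the path's two ends.

37.1 kcal/mol up to the saddle point, +6.4 kcal/mol from end to end of the path.

The saddle point in numbers: C7-C4 2.17 Å (bond order 0.55).

The 284 steps of its class, computed alike, have a median of 46% for how far the breaking bond has come at the saddle point, and eight of ten lie between 44% and 50%; here it is 49%: this step lies at the upper edge of that span, within a point of its end.

Up to a reaction energy of -6.2 kcal/mol, their median, these steps make up the more downhill half, with saddle points at a median of 45%; the other half at 47%: in this class the bonds have come less far at the saddle points of the more downhill steps; this step is of the less downhill half.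

Three classes computed alike, in the order of their median reaction energies, each with that median and with the median of how far the bonds have come at its saddle points: a 1,3-dipolar cycloaddition of an azomethine ylide to an alkyne, 123 steps: -67.2 kcal/mol, 21%; a Claisen-type [3,3]-sigmatropic rearrangement of an allyl vinyl or allyl aryl ether, sulfide or amine, 2,117 steps: -16.3 kcal/mol, 44%; this step's class, 284 steps: -6.2 kcal/mol, 46%.

Eight of ten or more of the steps of this step's class keep within 4 points of its median; allow for as much on a next step of the class; less far the more downhill that next step is.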